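What could the forecaster see? Structures, the bonds that change, the level, the medium. It saw no number of the calculation. I start where it started, with the step as drawn: `C/[N+:3]([CH2-:4])=[CH:6]/C.C[C:1](C)=[CH:7][N+](=O)[O-]>>C[N:3]1[CH2:4][C@@H:7]([N+](=O)[O-])[C:1](C)(C)[C@@H:6]1C`. As drawn, from left to right, this step is a 1,3-dipolar cycloaddition of an azomethine ylide to an alkene. Partner A is `[CH2-:4]/[N+:3](C)=[CH:6]\C`, which bears N3, C4 and C6, and partner B is `C[C:1](C)=[CH:7][N+](=O)[O-]`, which bears C1 and C7.

I read the drawing. Two bonds form, C6-C1 and C4-C7. They close a ring of five atoms: N3, C4, C7, C1, C6. C4 is a methylene end. C6 bears a methyl group. C1 bears two methyl groups. C7 bears the nitro group and a hydrogen.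

I follow its reasoning now. The forecaster reasoned that the ylide would be highly reactive, with nothing on C4 or C6 to tame it. It argued that the nitro group on C7 would pull the frontier orbitals of partner B down strongly. The forecaster judged the two partners well matched, and it expected that match to ease the barrier. The forecaster expected the methyl groups on C6 and C1 to press against the closing of C6-C1. It thought that this pressure should keep the barrier from sinking further. It expected C4-C7 to close with little resistance. It expected C4-C7 to be the short bond at the transition state and C6-C1 the long one. The forecaster reasoned that a reactive ylide and a strongly exothermic step should bring an early transition state.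

I turn to the calculation. Height, then cost, then orbitals, then bonds: that is my order. The level is ωB97M-V/def2-TZVP//B3LYP-D3(BJ)/def2-SVP in the gas phase, the energies are given in enthalpy and a barrier is counted from the separated molecules, unless something else is named. The optimised saddle point has a single imaginary frequency of 234i cm-1.

How high does it stand? The calculation gives a 3.6 kcal/mol barrier at ωB97M-V/def2-TZVP//B3LYP-D3(BJ)/def2-SVP in the gas phase, in enthalpy, above the complex of the two partners. Next comes a -1.8 kcal/mol barrier at ωB97M-V/def2-TZVP//B3LYP-D3(BJ)/def2-SVP in the gas phase, in enthalpy, above the separated molecules. The blind forecast of 9.5 kcal/mol for the barrier in enthalpy above the separated molecules at ωB97M-V/def2-TZVP//B3LYP-D3(BJ)/def2-SVP in the gas phase proved 11.3 kcal/mol too high. Counted from the separated molecules this barrier is negative: the two first bind to a complex 5.4 kcal/mol below them, and the saddle point still lies below where they started.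

What does the saddle point cost each partner? The electronic distortion energy of partner A at B3LYP-D3(BJ)/def2-SVP in the gas phase, 7.1 kcal/mol, is smaller than that of partner B, 9.8 kcal/mol. Against that stands an electronic interaction energy of -25.2 kcal/mol between the two distorted partners at the transition state at B3LYP-D3(BJ)/def2-SVP in the gas phase.

I look at the frontier orbitals next. The gap from the HOMO of partner B to the LUMO of partner A at B3LYP-D3(BJ)/def2-SVP, 7.9 eV, is larger than the gap from the HOMO of partner A to the LUMO of partner B at B3LYP-D3(BJ)/def2-SVP, 1.8 eV. By bond order is meant the Wiberg bond order in the IAO basis, by charge the IAO charge, at B3LYP-D3(BJ)/def2-SVP. Which way does charge go? Partner A has given up 0.30 e of charge at the transition state, and partner B has taken up 0.30 e of charge at the transition state.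

On to the two new bonds. The geometry has C6-C1 measuring 2.33 Å at the transition state. The forecast of 2.62 Å for C6-C1 proved 0.29 Å too long. For the other new bond I find C4-C7 measuring 2.66 Å. The forecast of 2.18 Å for C4-C7 proved 0.48 Å too short.

For scale I go to the finished ring, with C6-C1 measuring 1.58 Å at the product end of the path and C4-C7 measuring 1.54 Å. From end to end the step carries a -68.1 kcal/mol reaction energy at ωB97M-V/def2-TZVP//B3LYP-D3(BJ)/def2-SVP in the gas phase, in enthalpy, between the separate, relaxed molecules of the two sides.

One question remains. Back at the saddle point, I take C6-C1 with a bond order of 0.31 at the transition state and C4-C7 with a bond order of 0.16. The bonds already present in the partners carry C6-N3 with a bond order of 1.26, C1-C7 with a bond order of 1.48 and C4-N3 with a bond order of 1.42. C6-C1 has covered 29% of the way to its product bond order, and C4-C7 has covered 13% of the way to its product bond order. C6-C1 is further along than C4-C7 at the transition state. On average the two forming bonds stand at 21% of their change in bond order at the transition state. The blind forecast that the transition state would be early holds: the transition state is early.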